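The forecaster could see the structures and which bonds change; it could see no number from the calculation. Anyone holding the same drawing can start from the same place.

The step as drawn is `O=[C:4]1[O:9][CH2:5][C@H:8]1c1ccncc1>>O=[C:4]=[O:9].c1cc([CH:8]=[CH2:5])ccn1`. As drawn, from left to right, this step is a loss of carbon dioxide from a beta-lactone ([2+2] cycloreversion to an alkene). The starting material has a four-membered ring carrying a pyridyl group. Reading the labels, that ring is made of C4, O9, C5 and C8, with the carbonyl oxygen on C4, the pyridyl ring on C8 and two hydrogens on C5. C8-C4 breaks and C5-O9 breaks. C4 and O9 leave in carbon dioxide, where O9-C4 rises to a double bond. C8 and C5 stay on the pyridine ring as a vinyl group, where C8-C5 rises to a double bond.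

The forecaster reasoned that one motion would have to largely sever both single bonds, the carbon-oxygen one and the carbon-carbon one. It expected the four-membered ring to make this cheaper than cutting two ordinary single bonds. The pyridyl ring on C8 should spread charge at that carbon and help C8-C4 loosen alongside the carbon-oxygen cleavage. The forecaster argued that the pyridine nitrogen could take up negative character at C8 as the carbonyl group pulled away. It expected the barrier to sit somewhat under that of the unsubstituted parent ring. The methylene at C5 would offer no such help. The forecaster pictured both ring bonds clearly stretched and neither one gone, with the carbon-oxygen bond the longer of the two. It expected the transition state to be central, about midway along the path.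

Now to the calculation, starting with the energy. Unless something else is named, an energy here is an electronic energy at ωB97M-V/def2-TZVP on geometries from B3LYP-D3(BJ)/def2-SVP in the gas phase, and a barrier is counted from the minimum at the reactant end of the path. Across the whole step, the calculation gives a -16.2 kcal/mol reaction energy in electronic energy between the minima at the two ends of the path at ωB97M-V/def2-TZVP//B3LYP-D3(BJ)/def2-SVP in the gas phase. For the climb itself, it gives a barrier in electronic energy above the minimum at the reactant end of the path at ωB97M-V/def2-TZVP//B3LYP-D3(BJ)/def2-SVP in the gas phase that comes to 42.1 kcal/mol. The blind forecast of 37.0 kcal/mol for the barrier in electronic energy above the minimum at the reactant end of the path at ωB97M-V/def2-TZVP//B3LYP-D3(BJ)/def2-SVP in the gas phase lies 5.1 kcal/mol under the calculated value.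

Next come the two ring bonds that have to go. The carbon-carbon side of the ring shows a C8-C4 distance of 1.54 Å at the reactant end of the path and a C8-C4 distance of 1.90 Å at the transition state. The forecast of 1.85 Å for C8-C4 is 0.05 Å shorter than the calculated value and counts as a hit. The carbon-oxygen side shows a C5-O9 distance of 1.46 Å at the reactant end of the path and a C5-O9 distance of 2.00 Å at the transition state. For that bond, the forecast of 2.05 Å for C5-O9 is 0.05 Å longer than the calculated value and counts as a hit.

Lengths are one way to read the saddle point, and electrons are another. The bond orders are of Wiberg's kind, in the IAO basis and the charges are IAO charges, at B3LYP-D3(BJ)/def2-SVP. The two atoms that leave as carbon dioxide are worth a look. The oxygen in the ring carries a charge of -0.36 e on O9 at the reactant end of the path and a charge of -0.45 e on O9 at the transition state. The carbonyl carbon carries a charge of 0.52 e on C4 at the reactant end of the path and a charge of 0.61 e on C4 at the transition state.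

How the bonds move along the path comes next: along the path the bonds change in one stage. The bond order of C8-C4 at the transition state, 0.44, is larger than that of C5-O9, 0.32. The two bonds that end up double carry a bond order of 1.27 for C8-C5 at the transition state and a bond order of 1.46 for O9-C4. C8-C4 has covered 52% of the way to its product bond order, and C5-O9 has covered 66% of the way to its product bond order. The two breaking bonds have made 59% of their change in bond order on average. The blind forecast that the transition state would be central holds: the transition state is central.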